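`CO[C:6](=O)[C@@:2]1(C)[CH:9]=[CH:1][C:7](c2cc(F)cc(F)c2)=[CH:3]1>>CO[C:6](=O)[C@H:3]1[C:2](C)=[CH:9][CH:1]=[C:7]1c1cc(F)cc(F)c1`

`COC(=O)O[C:7]1=[CH:3][C@:2](C)([C:6](=O)OC)[CH:9]=[CH:1]1>>COC(=O)O[C:7]1=[CH:1][CH:9]=[C:2](C)[C@H:3]1[C:6](=O)OC`

The two reactions drawn here belong to one class: read from left to right, each is a [1,5]-sigmatropic shift of an acyl group around a cyclopentadiene ring.

What stays the same in the 3,5-difluorophenyl member and the methoxycarbonyloxy member is the frame: a five-membered carbon ring with two double bonds, and one saturated ring carbon that carries a methyl group and a methyl ester group. That saturated carbon is C2, and C6 is the carbonyl carbon of its ester. From C2 the ring runs through C9 and C1 on one side and through C3 and C7 on the other, and C1 is bonded to C7. The drawn double bonds of each starting diene are C1-C9 and C3-C7.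

The bond changes are the same in both reactions. C6-C2 breaks and C6-C3 forms in the same step, which hands the ester to the neighbouring ring carbon. The double bonds shift around the ring: C2-C9 rises to a double bond, as does C7-C1, while C3-C7 drops to a single bond, as does C1-C9.

The one group that is changed sits on C7. In the 3,5-difluorophenyl member it is a phenyl ring, joined through carbon, with a fluorine on each of its two meta positions. In the methoxycarbonyloxy member it is the methoxycarbonyloxy group, joined through oxygen. C7 is bonded directly to C3, so the changed group sits next to the atom that gains the ester.

Each product is again a cyclopentadiene. C3 is now its saturated carbon, carrying a hydrogen and the ester, and the methyl group stands on the double-bonded C2.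

The two barriers have the same kind of zero: the reactant at its lowest located minimum; all barriers here are electronic energies from one level, B3LYP-D3(BJ)/def2-SVP; both media use one set of geometries, optimised in the gas phase; a gap is called only where it is larger than 1.0 kcal/mol.

In the gas phase one finds a barrier of 26.5 kcal/mol for the 3,5-difluorophenyl member and of 28.7 kcal/mol for the methoxycarbonyloxy member; the gap is 2.2 kcal/mol, and the lower barrier is the 3,5-difluorophenyl member's.

The 3,5-difluorophenyl member comes to a barrier of 25.8 kcal/mol in a conductor-like polarizable continuum model of acetonitrile, the methoxycarbonyloxy member to one of 28.6 kcal/mol: the two lie 2.8 kcal/mol apart, and the 3,5-difluorophenyl member has the lower barrier.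

From the gas phase to the conductor-like model of acetonitrile the 3,5-difluorophenyl member's barrier moves by -0.7 kcal/mol and the methoxycarbonyloxy member's by -0.1 kcal/mol: the gap (the methoxycarbonyloxy member's barrier less the 3,5-difluorophenyl member's) goes from +2.2 kcal/mol to +2.8 kcal/mol and so moves by 0.6 kcal/mol.

Among 119 counted pairs that 98 reactions of the class form, the sizes of the moves have these medians: 0.4 kcal/mol for a barrier, 0.3 kcal/mol for a gap; for eight of ten gaps the move is 0.7 kcal/mol or less; the order that is called in the gas phase, in 33 pairs, stands in the conductor-like model of acetonitrile in 28, is turned round in none and is too close to call in 5; the class's count takes in this pair too.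

With a further pair of the class in view, the estimate of the gap in the conductor-like model of acetonitrile is the gap in the gas phase, to within 0.7 kcal/mol in eight cases of ten; a barrier by itself moves by 0.4 kcal/mol in the median, more than a gap (0.3 kcal/mol) but less than twice as far; the 0.7 kcal/mol comes from the spread of the gaps' moves and says nothing of the error of the continuum model.

Here the gap moves by 0.6 kcal/mol, which is within the allowance of 0.7 kcal/mol; the 3,5-difluorophenyl member has the lower barrier in the gas phase and in the conductor-like model of acetonitrile alike: the order holds.

How often such an estimate holds was counted on some computed cases of the class; for further cases it may hold less often.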